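Which bonds have to be made and broken in the step `CO[C:1]1=[CH:6]C[CH:2]=[CH:4]1.C[CH:9]=[O:8]>>CO[C:1]1=[CH:4][C@@H:2]2C[C@H:6]1[C@@H:9](C)[O:8]2`, and what does its barrier come to? Two bonds have to be made, C6-C9 and C2-O8; what gives way is one bond in each of three double bonds, as C6-C1, C4-C2 and C9-O8 each drops to a single bond. The step drawn here, read from left to right, is a hetero-Diels-Alder reaction of a diene with a heterodienophile. The diene `CO[C:1]1=[CH:6]C[CH:2]=[CH:4]1` is a cyclopentadiene ring of five atoms: C1, C6, C2, C4 and a methylene carbon. Its double bonds are C6-C1 and C4-C2, a single bond joins C1 to C4, and the methylene carbon links C6 to C2, the two ends of the diene. A methoxy group stands on C1, an inner carbon of the diene, while C4, C6 and C2 bear one hydrogen each. The heterodienophile `C[CH:9]=[O:8]` is acetaldehyde: C9 is the carbonyl carbon, bearing a methyl group and one hydrogen, and O8 is its oxygen. C6 bonds to C9, C2 bonds to O8, and C1-C4 rises to a double bond. At the saddle point the reacting atoms C6, C1, C4, C2, O8 and C9 form a ring of six atoms, and the transition state is exo. In the product `CO[C:1]1=[CH:4][C@@H:2]2C[C@H:6]1[C@@H:9](C)[O:8]2`, C2 and C6 are bridgeheads tied by three bridges: the methylene carbon, the pair C4 and C1, and the pair O8 and C9. C1 keeps its methoxy group within the one remaining double bond, C9 now bears O8, C6, the methyl group and one hydrogen, and C2, C6 and C9 are stereocentres as drawn. Geometries from B3LYP-D3(BJ)/def2-SVP; on them electronic energies in the gas phase, barriers from the separated molecules. 20.6 kcal/mol at M06-2X/def2-TZVP, 19.5 kcal/mol at ωB97M-V/def2-TZVP: this step's barrier moves by -1.1 kcal/mol between the two. In its class, 638 steps computed alike, the same change comes to -0.2 kcal/mol in the median and to between -1.2 kcal/mol and +0.8 kcal/mol in eight of ten: this step lies inside that span. The class's median move, -0.2 kcal/mol, is small: what counts on a next step of this class computed alike is the allowance: the barrier at M06-2X/def2-TZVP with the median added came within 1.0 kcal/mol of the barrier at ωB97M-V/def2-TZVP in eight of ten or more of these steps. On this step itself 20.6 kcal/mol with the median added gives 20.4 kcal/mol, 0.9 kcal/mol from the 19.5 kcal/mol at ωB97M-V/def2-TZVP: within that allowance.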